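Trust nothing here but the drawing, and start with the drawing. The reaction as drawn is `C[C:4](=[S:3])[O:7][c:8]1cccc(-c2ncco2)c1>>C[C:4]([S:3][c:8]1cccc(-c2ncco2)c1)=[O:7]`. On the left of the arrow, C4 carries a methyl group, a double bond to S3 and a single bond to O7. O7 in turn sits on C8, a carbon of a benzene ring, and two ring bonds away from C8 that ring bears a five-membered ring holding one nitrogen and one oxygen. On the right of the arrow, S3 sits on C8 and O7 stands as a carbonyl oxygen on C4, which keeps its methyl group. Both rings are drawn alike on the two sides.

Now the bonds, one at a time. C8-S3 forms and C8-O7 breaks. O7-C4 rises to a double bond and C4-S3 drops to a single bond. S3 and O7 are bonded to C4 on both sides of the arrow, so C8 passes from one neighbour of C4 to the other. C4 keeps the same three neighbours throughout the drawing; its two bonds to S3 and O7 merely swap their drawn orders. The step drawn here, read from left to right, is a 1,3 shift of an aryl group from oxygen to sulfur in O-aryl thiono compounds.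

The drawing gives neither a height nor a distance, so those have to come from the calculation. What follows is electronic energy at B3LYP-D3(BJ)/def2-SVP in the gas phase, with each barrier counted from the minimum at the reactant end of the path, wherever nothing else is named. Bond orders are Wiberg bond orders in the IAO basis.

C8 is the atom to watch, and S3 and O7 are the two atoms to measure from it. How far from C8 is S3 at a point near the start of the stretch in which the bonds change, and what bond order does C8-O7 carry there? In the calculation, 2% into the stretch of the path in which the bonds change, the electronic energy at B3LYP-D3(BJ)/def2-SVP in the gas phase stands at 16.1 kcal/mol above the minimum at the reactant end of the path; C8-S3 is 2.59 Å long (bond order 0.06), C8-O7 is 1.46 Å long (0.90).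

Next, the saddle point itself. Where on the path does the transition state lie? The transition state lies at 49% of the stretch of the path in which the bonds change. Is it early, central or late by the bond orders of C8-S3 and C8-O7? At the transition state the two forming and breaking bonds stand, on average, at 54% of their change in bond order; under 40% counts as early and over 60% as late, so it is central; the per cent of the stretch measures something else, the place on the way. And how high is the barrier for moving C8 from O7 to S3? Computed, the climb comes out as a 41.8 kcal/mol barrier in electronic energy above the minimum at the reactant end of the path at B3LYP-D3(BJ)/def2-SVP in the gas phase, set beside a 43.9 kcal/mol barrier in electronic energy above the minimum at the reactant end of the path at ωB97M-V/def2-TZVP//B3LYP-D3(BJ)/def2-SVP in the gas phase.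

The path has a single stage. S3 and O7 remain the atoms to check. What is left of C8-O7 further along, and how much of C8-S3 stands there? By the calculation, 76% into the stretch of the path in which the bonds change, the electronic energy at B3LYP-D3(BJ)/def2-SVP in the gas phase stands at 29.8 kcal/mol above the minimum at the reactant end of the path; C8-S3 is 2.12 Å long (bond order 0.86), C8-O7 is 2.12 Å long (0.11).

From the point at 76% of that stretch the energy has 40.7 kcal/mol yet to fall to the minimum at the product end of the path. The step has a reaction energy that comes to -10.9 kcal/mol in electronic energy between the minima at the two ends of the path at B3LYP-D3(BJ)/def2-SVP in the gas phase.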